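A: Start with `COC(OC)[c:1]1[n:4][s:3][c:8](=O)[o:6]1`. Its ring has five atoms: C1, N4, S3, C8 and O6. C1 carries the dimethoxymethyl group, with its two methoxy groups on one carbon, and C8 carries the exocyclic carbonyl oxygen.

B: What are the ring neighbours of those two carbons?

A: C1 is bonded to N4 and O6, and C8 is bonded to S3 and O6.

B: And the step itself?

A: It is drawn as `COC(OC)[c:1]1[n:4][s:3][c:8](=O)[o:6]1>>COC(OC)[C:1]#[N+:4][S-:3].O=[C:8]=[O:6]`. The step drawn here, read from left to right, is a loss of carbon dioxide from a 1,3,4-oxathiazol-2-one to a nitrile sulfide.

B: Which bonds go?

A: C1-O6 and S3-C8 break. In the drawn product C1 and N4 share a triple bond, N4 carries a positive formal charge and S3 a negative one.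

B: What would one expect of the dimethoxymethyl group?

A: The forecaster judged it a spectator. It should offer no conjugation to the forming triple bond, and it might withdraw mildly. The forecaster reasoned that the barrier should sit close to that of a simple alkyl-substituted oxathiazolone. Such a ring should be isolable at room temperature and should fragment on strong heating.

B: And the energy of the whole step?

A: Carbon dioxide should pay back much of the cost of the two broken ring bonds. The nitrile sulfide should cost energy as a charge-separated dipole with a weak nitrogen-sulfur bond. The forecaster concluded that the step should be uphill in electronic energy.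

B: Which energy do we quote?

A: The level is ωB97M-V/def2-TZVP//B3LYP-D3(BJ)/def2-SVP in the gas phase and the energies are given in electronic energy, unless something else is named; a barrier is counted from the reactant at its lowest located minimum.

B: How high is the climb, then?

A: The calculation gives a barrier in electronic energy above the reactant at its lowest located minimum at ωB97M-V/def2-TZVP//B3LYP-D3(BJ)/def2-SVP in the gas phase that comes to 42.4 kcal/mol. The blind forecast of 34.0 kcal/mol for the barrier in electronic energy above the reactant at its lowest located minimum at ωB97M-V/def2-TZVP//B3LYP-D3(BJ)/def2-SVP in the gas phase came out 8.4 kcal/mol too low.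

B: Same geometries, other levels?

A: On the geometries optimised at B3LYP-D3(BJ)/def2-SVP, the saddle point's and those of the minima on both sides, the barrier in electronic energy above the reactant at its lowest located minimum in the gas phase comes to 35.2 kcal/mol at B3LYP-D3(BJ)/def2-SVP, 35.5 kcal/mol at B3LYP/6-31G(d), 41.4 kcal/mol at PBE0-D3(BJ)/def2-SVP, 41.9 kcal/mol at ωB97X-D/def2-TZVP and 42.4 kcal/mol at ωB97M-V/def2-TZVP.

B: What does each shift come to against the level of the geometries?

A: Going from B3LYP-D3(BJ)/def2-SVP to B3LYP/6-31G(d)//B3LYP-D3(BJ)/def2-SVP, in electronic energy in the gas phase, moves the barrier, counted from the reactant at its lowest located minimum, by 0.3 kcal/mol, which counts as about the same. Going from B3LYP-D3(BJ)/def2-SVP to PBE0-D3(BJ)/def2-SVP//B3LYP-D3(BJ)/def2-SVP, in electronic energy in the gas phase, raises the barrier, counted from the reactant at its lowest located minimum, by 6.2 kcal/mol. Going from B3LYP-D3(BJ)/def2-SVP to ωB97X-D/def2-TZVP//B3LYP-D3(BJ)/def2-SVP, in electronic energy in the gas phase, raises the barrier, counted from the reactant at its lowest located minimum, by 6.7 kcal/mol.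

B: And with a continuum around the molecule?

A: Going from the gas phase to a conductor-like polarizable continuum model of acetonitrile at B3LYP-D3(BJ)/def2-SVP, in electronic energy, moves the barrier, counted from the reactant at its lowest located minimum, by 0.6 kcal/mol, which counts as about the same. Going from the gas phase to the SMD (solvation model based on density) continuum model of acetonitrile at B3LYP-D3(BJ)/def2-SVP, in electronic energy, lowers the barrier, counted from the reactant at its lowest located minimum, by 1.1 kcal/mol.

B: The other solvent?

A: Going from the gas phase to a conductor-like polarizable continuum model of toluene at B3LYP-D3(BJ)/def2-SVP, in electronic energy, moves the barrier, counted from the reactant at its lowest located minimum, by 0.3 kcal/mol, which counts as about the same. Going from the gas phase to the SMD (solvation model based on density) continuum model of toluene at B3LYP-D3(BJ)/def2-SVP, in electronic energy, moves the barrier, counted from the reactant at its lowest located minimum, by 0.7 kcal/mol, which counts as about the same.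

B: Where does the step lead?

A: The path closes with a 17.8 kcal/mol reaction energy in electronic energy between the minima at the two ends of the path at ωB97M-V/def2-TZVP//B3LYP-D3(BJ)/def2-SVP in the gas phase. The geometries' own level has a 9.8 kcal/mol reaction energy in electronic energy between the minima at the two ends of the path at B3LYP-D3(BJ)/def2-SVP in the gas phase. The separated products give a 21.6 kcal/mol reaction energy in electronic energy between the separate, relaxed molecules of the two sides at ωB97M-V/def2-TZVP//B3LYP-D3(BJ)/def2-SVP in the gas phase. The blind forecast of 10.0 kcal/mol for the reaction energy in electronic energy between the separate, relaxed molecules of the two sides at ωB97M-V/def2-TZVP//B3LYP-D3(BJ)/def2-SVP in the gas phase came out 11.6 kcal/mol too low.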